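What did the forecaster have to go on? Only the drawn structures, the list of bonds that change, and the questions put to it. No energy and no geometry of the saddle point lay before it.

What do the structures show? The reactants are `C=[CH2:8]` and `N[N:6](O)[CH:3]=O`, and the products are `C=[CH:8][CH:3]=O` and `N[NH:6]O`. In the reactants C8 carries H8, and N6 is bonded to the formyl carbon C3, to a hydroxy group and to an amino group. Between reactants and products C3-C8 forms and N6-H8 forms, while C8-H8 breaks and N6-C3 breaks. The reacting atoms C8, H8, N6 and C3 form a ring of four atoms at the transition state.

How high would the barrier be? The forecaster reasoned that nothing activates either partner. It thought the vinylic bond to hydrogen strong and not acidic, and it thought ethene a poor nucleophile. A four-membered arrangement with poor orbital overlap should make the exchange costly. The forecaster argued that the hydroxy and amino groups on N6 would weaken its bond to C3 and would make it a somewhat better leaving group. It reasoned that the pi bond of ethene could attack the formyl carbon, and that the lone pair on N6 could pick up H8. These points should bring the estimate down somewhat within the range it had in mind.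

Where would the transition state lie? The forecaster expected the bonds lost and the bonds won to balance roughly. To the forecaster that balance argued for a transition state that would be neither reactant-like nor product-like.

What of the geometry? The forecaster expected the new carbon-carbon contact to be rather short, because it thought that attack of the pi system on the acyl carbon would be the foremost change. The hydrogen was expected to be shared between C8 and N6, with its old bond stretched to a partial value.

The energies are electronic energies at B3LYP-D3/TZVP in the gas phase, each side as the set optimised it, each molecule on its own: the energies and the saddle point come from the RGD1 data set, which assigned the saddle point to this reaction with a trained classifier and reports no path followed from it at a DFT level. Ours are the bond orders (Wiberg, IAO basis) and the IAO charges, at B3LYP-D3(BJ)/def2-SVP on the set's geometries.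

How long is the new carbon-carbon contact? The optimised saddle point has a C3-C8 distance of 1.86 Å at the transition state. On this length, the forecast of 1.70 Å for C3-C8 is 0.16 Å shorter than the calculated value.

And the bond from carbon to hydrogen? The same structure shows a C8-H8 distance of 1.35 Å. The forecast of 1.35 Å for C8-H8 is exactly the calculated value and counts as a hit.

The two remaining sides of the ring appear as an N6-H8 distance of 1.34 Å and an N6-C3 distance of 1.62 Å.

What do the bond orders say of the two forming bonds? Here the bond order of N6-H8 at the transition state, 0.39, is smaller than that of C3-C8, 0.54. For the two breaking bonds, the bond order of N6-C3 at the transition state, 0.75, is larger than that of C8-H8, 0.40.

How far has each bond come? For the forming pair, C3-C8 has made 50% of its change in bond order at the transition state, and N6-H8 has made 43% of its change in bond order. For the breaking pair, C8-H8 has made 58% of its change in bond order, and N6-C3 has made 39% of its change in bond order. By this measure C8-H8 is ahead of C3-C8, so the guess that attack on the acyl carbon would be the foremost change does not hold. On average the four forming and breaking bonds stand at 48% of their change in bond order. As to the place of the saddle point between the two sides, the blind forecast that the transition state would be central holds: this is a central transition state.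

What does the exchange cost overall? The calculation finds an 8.0 kcal/mol reaction energy. The way back meets a 53.1 kcal/mol reverse barrier above the separate products.

How high is the climb in the forward direction? It comes out as a barrier above the separate reactants that comes to 61.1 kcal/mol. Concerning this height, the blind forecast of 72.0 kcal/mol for the barrier lies 10.9 kcal/mol over the calculated value.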